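Which bonds change in the step `c1cc2c(cc1F)ccn2C(=O)/[CH:7]=[CH:5]/c1ccccc1.[CH:8]1[CH:3]=[CH:4]C[CH:1]=1.C(F)(c1cc(cc(c1)C(F)(F)F)NC(NC1CCCCC1)=S)(F)F>>c1c2c(ccn2C(=O)[C@@H:7]2[C@@H:5](c3ccccc3)[C@@H:4]3[CH:3]=[CH:8][C@H:1]2C3)cc(F)c1.FC(F)(c1cc(cc(c1)C(F)(F)F)NC(=S)NC1CCCCC1)F`, what does the transition state look like, and what is the barrier?

C7 and C5 are the carbons of the alkene in the substrate. C7 carries the carbonyl group, whose nitrogen belongs to the fluoroindole ring, and C5 carries a phenyl ring. In the cyclopentadiene, C4 and C1 are the terminal diene carbons, linked by the ring's methylene group, while C3 and C8 are the inner diene carbons and carry only hydrogen. The aryl cyclohexyl thiourea, with two trifluoromethyl groups on its aryl ring, stands unchanged on both sides of the arrow, and none of its atoms is labelled.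

Read left to right, the step is a Diels-Alder reaction of an unsaturated carbonyl compound with a thiourea beside it.

C5-C4 and C7-C1 are the new bonds, so a ring closes. C7-C5 becomes single, C4-C3 and C8-C1 drop to single bonds, and C3-C8 turns into a double bond. In the product the methylene group bridges C4 and C1. The origin of coordinates and energies is OrbMol v2, a neural network potential. The potential was built to copy ωB97M-V with def2-TZVPD. Geometries and energies both carry a correction from a small network trained on similar steps at the potential's target DFT level.

Which new bond is shorter at the saddle point, C5-C4 on the phenyl-bearing carbon or C7-C1 on the carbonyl-bearing carbon? C7-C1 in the transition structure, 2.40 Å, is longer than C5-C4, 2.04 Å. For comparison, the calculation places C5-C4 at 1.57 Å at the end of the path and C7-C1 at 1.57 Å at the path's end.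

What do these contacts and the old bonds look like as bond orders? The Wiberg bond orders come from GFN2-xTB. The saddle point has C5-C4 with a bond order of 0.40 in the transition state and C7-C1 with a bond order of 0.21. The alkene of the substrate appears as C7-C5 with a bond order of 1.38. Within the cyclopentadiene ring, the diene carbons show C4-C3 with a bond order of 1.41, C3-C8 with a bond order of 1.39 and C8-C1 with a bond order of 1.51.

How high does the barrier lie? Turning to energy, values are gas-phase electronic energy, counted from the minimum at the start of the path; at the start of the path the molecules form a single complex. For this step the calculation returns a barrier of 17.0 kcal/mol. The start is one located arrangement of the partners, in one conformer, which need not be the lowest.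

And where does the step end? The balance of the step is a -22.0 kcal/mol reaction energy from start to end of the path, where the products stay together as one complex. A hydrogen bond that is not drawn joins a hydrogen on nitrogen of the aryl cyclohexyl thiourea to a carbonyl oxygen at all three points. The drawing leaves out a hydrogen bond from another hydrogen on nitrogen of the aryl cyclohexyl thiourea to a carbonyl oxygen, present at all three points. The carbonyl group on the alkene lies under the diene (endo), and the other approach is not told here.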